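`F/[CH:2]=[CH:1]/[CH:4]=[CH2:7].COc1ccccc1[CH:6]=[O:8]`

Fluorine sits on C2, one end of the diene, and the other end, C7, is a bare methylene carbon. C6 is the aldehyde carbon, O8 is its oxygen, and C6 carries an aromatic ring with a methoxy group in the ortho position. The step as drawn is `F/[CH:2]=[CH:1]/[CH:4]=[CH2:7].COc1ccccc1[CH:6]=[O:8]>>COc1ccccc1[C@H:6]1[CH2:7][CH:4]=[CH:1][C@H:2](F)[O:8]1`. The step drawn here, read from left to right, is a hetero-Diels-Alder reaction of a diene with a heterodienophile. C7-C6 and C2-O8 form, and a ring of six atoms closes. C6-O8, C7-C4 and C1-C2 each drop to a single bond, while C4-C1 rises to a double bond. The transition state is exo, and its reacting atoms form a ring of six.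

The forecaster reasoned that the strength of the carbonyl pi bond would resist the addition. Holding the diene in its less favourable s-cis form should cost energy as well. The forecaster expected the ortho-methoxy group to deactivate the carbonyl slightly. Exchanging two pi bonds for two sigma bonds should release energy. The forecaster expected less release than with a carbon-carbon double bond in place of the carbonyl. Fluorine next to the ring oxygen should return some stability. Dispersion between the aromatic ring and the new heterocycle should add further stabilisation.

In what follows, energies are given in electronic energy at ωB97M-V/def2-TZVP//B3LYP-D3(BJ)/def2-SVP in the gas phase and a barrier is counted from the separated molecules, unless something else is named. The calculation gives a 23.1 kcal/mol barrier in electronic energy above the separated molecules at ωB97M-V/def2-TZVP//B3LYP-D3(BJ)/def2-SVP in the gas phase. For this climb, the blind forecast of 26.5 kcal/mol for the barrier in electronic energy above the separated molecules at ωB97M-V/def2-TZVP//B3LYP-D3(BJ)/def2-SVP in the gas phase proved 3.4 kcal/mol too high. Adding zero-point energy leads to a 24.9 kcal/mol barrier in electronic energy with zero-point energy above the separated molecules at ωB97M-V/def2-TZVP//B3LYP-D3(BJ)/def2-SVP in the gas phase. The next kind of energy brings a 23.9 kcal/mol barrier in enthalpy above the separated molecules at ωB97M-V/def2-TZVP//B3LYP-D3(BJ)/def2-SVP in the gas phase. The step to free energy brings a 38.4 kcal/mol barrier in free energy (harmonic, 1 atm) above the separated molecules at ωB97M-V/def2-TZVP//B3LYP-D3(BJ)/def2-SVP in the gas phase. Treating the low modes separately leads to a 39.2 kcal/mol barrier in free energy (low modes after Grimme, 1 atm) above the separated molecules at ωB97M-V/def2-TZVP//B3LYP-D3(BJ)/def2-SVP in the gas phase. The standard state of a free energy fixes the concentration at which each species is taken to be present, and for dissolved molecules that reference is a fixed molarity. Moving to the molar reference yields a 37.3 kcal/mol barrier in free energy (low modes after Grimme, 1 M) above the separated molecules at ωB97M-V/def2-TZVP//B3LYP-D3(BJ)/def2-SVP in the gas phase.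

The count can also start at the complex of the two partners, a minimum of its own. From there the saddle point has a 26.3 kcal/mol barrier in electronic energy above the complex of the two partners at ωB97M-V/def2-TZVP//B3LYP-D3(BJ)/def2-SVP in the gas phase. The free-energy counterpart is a 29.5 kcal/mol barrier in free energy (low modes after Grimme, 1 M) above the complex of the two partners at ωB97M-V/def2-TZVP//B3LYP-D3(BJ)/def2-SVP in the gas phase. Counted from the complex of the two partners the barrier in electronic energy at B3LYP-D3(BJ)/def2-SVP in the gas phase is 4.2 kcal/mol higher than counted from the separated molecules. The depth of the complex is no sharp number here: in a double-zeta basis close partners borrow each other's basis functions, and that lowers both the complex and the transition state by a few kcal/mol against the separated molecules.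

The step ends in the ring product. The path has a reaction energy of -30.9 kcal/mol in electronic energy between the minima at the two ends of the path at ωB97M-V/def2-TZVP//B3LYP-D3(BJ)/def2-SVP in the gas phase. The geometry method gives a reaction energy of -26.7 kcal/mol in electronic energy between the minima at the two ends of the path at B3LYP-D3(BJ)/def2-SVP in the gas phase. The overall step has a reaction energy of -34.2 kcal/mol in electronic energy between the separate, relaxed molecules of the two sides at ωB97M-V/def2-TZVP//B3LYP-D3(BJ)/def2-SVP in the gas phase. The blind forecast of -17.0 kcal/mol for the reaction energy in electronic energy between the separate, relaxed molecules of the two sides at ωB97M-V/def2-TZVP//B3LYP-D3(BJ)/def2-SVP in the gas phase proved 17.2 kcal/mol too high.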